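Bonds to make in `[CH2:3]=[N+:4]=[N-:9].CS[C:6]1=[CH:2]C(=O)C=CC1=O>>CS[C@@:6]12C(=O)C=CC(=O)[C@@H:2]1[N:9]=[N:4][CH2:3]2`: C3-C6 and N9-C2. The step drawn here, read from left to right, is a 1,3-dipolar cycloaddition of a diazo compound to an alkene. Partner A is `[CH2:3]=[N+:4]=[N-:9]`, which bears C3, N4 and N9, and partner B is `CS[C:6]1=[CH:2]C(=O)C=CC1=O`, which bears C2 and C6.

Every atom of both partners ends up in the one product, a five-membered ring with two adjacent nitrogens fused onto the six-membered ring. C3-N4 drops to a single bond, and C6-C2 drops to a single bond. N4-N9 is drawn double on both sides. What sits on the reacting atoms? C6 carries the methylthio group and C2 carries one hydrogen, and each of them is bonded to a ring carbonyl carbon. C3 is the methylene end of partner A. N9 is the terminal nitrogen, drawn with the minus charge, and N4 carries the plus.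

Open questions for later me. Do the two new bonds form in one stage or in two? How far has each come at the saddle point? Which partner hands electrons to which? What does it cost to bend each partner into shape? How high is the climb, and where does it end?

The path runs in one stage. In the calculation, the saddle point has lengths of 2.12 Å for C3-C6 and 2.24 Å for N9-C2 at the transition state, with the reacting atoms in a ring of five. For scale, the finished ring has C3-C6 at 1.55 Å at the product end of the path and N9-C2 at 1.50 Å.

A note on terms: by bond order is meant the Wiberg bond order in the IAO basis, by charge the IAO charge, at B3LYP-D3(BJ)/def2-SVP. How far have the new bonds come? The optimised structure has a C3-C6 bond order of 0.43 at the transition state and an N9-C2 bond order of 0.33. As progress, C3-C6 stands at 45% of its change in bond order, and N9-C2 stands at 34% of its change in bond order. The two forming bonds have made 39% of their change in bond order on average. The transition state is early. On the side of the old bonds, the same structure has a C3-N4 bond order of 1.25 at the transition state, a C6-C2 bond order of 1.37 and an N4-N9 bond order of 2.29.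

Which way do electrons go? Partner A has given up 0.19 e of charge at the transition state, and partner B has taken up 0.19 e of charge at the transition state. Look at the carbon end of the diazo unit: the path starts with a charge of -0.39 e on C3 at the reactant end of the path and reaches a charge of -0.24 e on C3 at the transition state. And the frontier orbitals? The gap from the HOMO of partner A to the LUMO of partner B at B3LYP-D3(BJ)/def2-SVP, 2.6 eV, is smaller than the gap from the HOMO of partner B to the LUMO of partner A at B3LYP-D3(BJ)/def2-SVP, 5.3 eV.

Now the energies: here the level is ωB97M-V/def2-TZVP//B3LYP-D3(BJ)/def2-SVP in the gas phase, energies are told in free energy (low modes after Grimme, 1 atm) and a barrier is measured from the complex of the two partners, save where something else is named. What does the bending cost? The electronic distortion energy of partner B at B3LYP-D3(BJ)/def2-SVP in the gas phase, 11.6 kcal/mol, is smaller than that of partner A, 23.0 kcal/mol. Set against that stands an electronic interaction energy of -21.8 kcal/mol between the two distorted partners at the transition state at B3LYP-D3(BJ)/def2-SVP in the gas phase.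

How high is the climb? The calculation gives a barrier of 22.2 kcal/mol in free energy (low modes after Grimme, 1 atm) above the complex of the two partners at ωB97M-V/def2-TZVP//B3LYP-D3(BJ)/def2-SVP in the gas phase.

And where does the step end? The computed result for the whole step is a reaction energy that comes to -14.8 kcal/mol in free energy (low modes after Grimme, 1 atm) between the minima at the two ends of the path at ωB97M-V/def2-TZVP//B3LYP-D3(BJ)/def2-SVP in the gas phase.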